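`C[CH:1]=[N+:3]=[CH:2][N:8]([CH2-:6])[CH3:5]>>C[CH:1](/[N:3]=[CH:2]\[N:8]=[CH2:6])[CH3:5]`

As drawn, the starting chain has a carbanionic methylene and a methyl group on one amine nitrogen, joined through a methine carbon to a cationic nitrogen that is double-bonded on both sides. The methyl group leaves the amine nitrogen and lands on the ethylidene carbon at the other end: C1-C5 forms and C5-N8 breaks. Which has come furthest at the transition state, the bond from the methyl carbon to the amine nitrogen or the bond from the methyl carbon to the ethylidene carbon?

The Wiberg bond orders (IAO basis, at B3LYP-D3(BJ)/def2-SVP) of the bonds that change, each at the reactant end of the path, at the transition state and at the product end: C1-C5 0.00, 0.29, 1.00; C5-N8 0.97, 0.41, 0.01; C6-N8 1.39, 1.67, 1.91; C1-N3 1.72, 1.50, 0.98; C2-N3 1.28, 1.41, 1.90.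

For the migrating methyl group, of the bonds that form or break, C5-N8, which breaks, has come furthest at the transition state, 58% of its change in bond order, and C1-C5, which forms, least, 29%. A synchronicity of 1 would mean that the bonds that form or break (C1-C5 and C5-N8) have all gone through the same share of their change in bond order at the transition state; it is 0.67, and the bonds that only change their order are not counted in it.

Atom by atom, the IAO charge, at B3LYP-D3(BJ)/def2-SVP, in e at the reactant end of the path, the transition state, the product end: C6 -0.35, -0.22, -0.08; N8 0.02, -0.08, -0.27; C5 -0.28, -0.43, -0.39; C1 -0.03, 0.02, 0.02; N3 -0.25, -0.28, -0.26; C2 -0.08, 0.03, 0.11.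

C5 is the carbon of the migrating methyl group, attached to N8 in the starting chain and to C1 in the isopropyl group of the product, and the largest shift toward negative charge among the labelled atoms on the way to the transition state is C5's: 0.15 e. C6 is the terminal methylene carbon, drawn as a carbanion on N8 in the starting chain and as the methylene end of a carbon-nitrogen double bond in the product; among the labelled atoms C6 has become more positive by 0.13 e on the way to the transition state, more than any other.

The Wiberg orders of an atom's own changing bonds, summed at the reactant end of the path, then at the transition state, then at the product end: C5 (C1-C5 and C5-N8): 0.97, 0.70, 1.01, with its lowest value at the transition state.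

For the transfer of the methyl group from N8 to C1, the calculation gives a barrier of 41.8 kcal/mol in electronic energy above the minimum at the reactant end of the path at ωB97M-V/def2-TZVP//B3LYP-D3(BJ)/def2-SVP in the gas phase.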